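Question: which bonds are made and broken in the step `C1CCN([C:9]2=[CH:3][CH:7]=[CH:2]C[CH2:5]2)C1>>C1CCN([C:9]2=[CH:5]C[CH2:2][CH:7]=[CH:3]2)C1`, and what barrier does the calculation give for it? Answer: the bond to be made is H5-C2, and the bond to be broken is H5-C5. The step drawn here, read from left to right, is a [1,5]-sigmatropic hydrogen shift.

The reactant is a six-membered carbon ring with two double bonds, one between C9 and C3 and one between C7 and C2. The four atoms C9, C3, C7 and C2 thus form a diene chain. Two saturated carbons complete the ring: C5, which is bonded to C9, and an unlabelled methylene group that links C5 to C2. C5 carries two hydrogens, H5 and a second one. C2, C7 and C3 each carry one hydrogen. C9 carries none; its third bond goes to the nitrogen of a pyrrolidine, a saturated five-membered ring.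

H5 starts on C5, one end of the five-carbon chain C5, C9, C3, C7, C2, and it ends on C2, the other end of that chain. As H5-C5 breaks, C5-C9 rises to a double bond and C9-C3 drops to a single bond. C3-C7 rises to a double bond, C7-C2 drops to a single bond, and H5-C2 forms.

The product has a new diene chain, C5, C9, C3, C7, in the same six-membered ring. C2 now bears two hydrogens, the former H5 and its original one, and C5 bears one. C9 keeps the pyrrolidine nitrogen and now stands at an inner position of the diene chain.

Electronic energies in the gas phase, barriers from the reactant at its lowest located minimum; both levels on geometries from B3LYP-D3(BJ)/def2-SVP. At B3LYP-D3(BJ)/def2-SVP this step's barrier is 44.0 kcal/mol, at B3LYP-D3(BJ)/def2-TZVP 44.8 kcal/mol: a move by +0.8 kcal/mol. Eight of ten of the 502 steps of its class computed alike show a move between +0.7 kcal/mol and +1.9 kcal/mol, with a median of +1.4 kcal/mol: this step lies inside that span. Add the class's median to a barrier at B3LYP-D3(BJ)/def2-SVP: in eight of ten or more of these steps the sum lay within 0.7 kcal/mol of the barrier at B3LYP-D3(BJ)/def2-TZVP; on a next step of the class allow for as much. On this step itself 44.0 kcal/mol with the median added gives 45.4 kcal/mol, 0.6 kcal/mol from the 44.8 kcal/mol at B3LYP-D3(BJ)/def2-TZVP: within that allowance.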